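The bonds to make in `CCC/[C:1](C)=[S+:2]/[O-:6].CC[C:8]#[CH:3]>>CCC[C@@:1]1(C)[S:2][O:6][CH:3]=[C:8]1CC` are C1-C8, from the carbon end of the sulfine to the ethyl-bearing carbon of the alkyne, and O6-C3, from the oxygen end of the sulfine to the terminal carbon of the alkyne. No bond breaks outright. The sulfine is a carbon-sulfur-oxygen chain: C1 is double-bonded to S2, S2 carries a positive charge, and O6, on S2, carries a negative charge. C1 bears a methyl group and a propyl group. The alkyne is a terminal one: C8 is triple-bonded to C3, C3 bears a hydrogen, and C8 bears an ethyl group. In the same step, C1-S2 drops to a single bond, C8-C3 drops to a double bond, and the charges on S2 and O6 are gone. The product has a new five-membered ring, with sulfur and oxygen side by side in it. C1 now has four different neighbours and is a stereocentre, drawn with one definite configuration. C3 now bears O6 and C8 bears C1, and these two carbons are the ends of the ring's double bond. A card (a summary in numbers, counted over reactions of one class) of this reaction's class rests on 36 reactions that we have computed ourselves; each is, as drawn, a 1,3-dipolar cycloaddition of a sulfine (a thiocarbonyl oxide) to an alkyne; these reactions all pair a thiocarbonyl S-oxide with a terminal alkyne; of each the card counts the path that bonds the substituted carbon of the alkyne to the carbon end of the dipole. A barrier counts from the separated molecules; all energies are electronic, at ωB97M-V/def2-TZVP//B3LYP-D3(BJ)/def2-SVP in the gas phase. 22.4 kcal/mol is the card's median barrier, and 17.3 kcal/mol to 25.4 kcal/mol holds eight of ten of its barriers. With each member left out in turn, the median of the others misses its barrier by 3.2 kcal/mol on the mean and comes within two kcal/mol for 31% of them. For this reaction, left out of the count, the card says 21.8 kcal/mol. For this reaction the calculation gives a barrier of 26.5 kcal/mol. Against the card's middle eight tenths this barrier lies over the span's upper end. The estimate missed by 4.7 kcal/mol, too low; that is larger than the card's mean error of 3.2 kcal/mol. At the saddle point, C1-C8 measures 2.26 Å to 2.40 Å in eight of ten of the card's reactions, 2.32 Å by the card's estimate and 2.29 Å in the calculation; O6-C3 measures 1.99 Å to 2.11 Å in eight of ten of the card's reactions, 2.05 Å by the card's estimate and 2.09 Å in the calculation.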